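We start from what is drawn. The ketene `C[C:7](=[O:3])[CH:4]=[C:5]=[O:8]` has a methyl group on C7, and C7 holds the carbonyl oxygen O3. C4 bears a hydrogen and joins C7 to the ketene carbon C5. The alkyne `[CH:6]#[C:9]CC` has a hydrogen on C6 and an ethyl group on C9. In the other member the alkyne is `[CH:6]#[C:9]C(F)(F)F`, with a trifluoromethyl group on C9 and everything else unchanged.

Let us put the ethyl case on the board: `C[C:7](=[O:3])[CH:4]=[C:5]=[O:8].CC[C:9]#[CH:6]>>CC[c:9]1[c:5](=[O:8])[cH:4][c:7](C)[o:3][cH:6]1`. O3-C6 forms and C5-C9 forms. The product `CC[c:9]1[cH:6][o:3][c:7](C)[cH:4][c:5]1=[O:8]` has a ring of six atoms. The one change we have made sits directly on C9, an atom that gains a bond.

From these structures one would expect C5 to be the strongly electrophilic site. The forecaster reasoned that the alkyne would push electron density into C5. An ethyl group on C9 should make the triple bond a better nucleophile. A trifluoromethyl group should drain the triple bond and leave C9 poor in electron density (the forecaster was probably mistaken about C9, as such a group mainly drains the far carbon, C6), and that should raise the barrier. The forecaster thought that the placement of the group on C9 would soften this penalty but would not overturn it. The forecaster concluded that the ethyl member would have the lower barrier and guessed a size for the gap.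

Unless something else is named, an energy here is an electronic energy at ωB97M-V/def2-TZVP on geometries from B3LYP-D3(BJ)/def2-SVP in the gas phase, and a barrier is counted from the separated molecules. On the order of the two barriers, the blind forecast that the ethyl member would have the lower barrier does not hold: the barrier in electronic energy above the separated molecules at ωB97M-V/def2-TZVP//B3LYP-D3(BJ)/def2-SVP in the gas phase for the trifluoromethyl member, 21.4 kcal/mol, is lower than that for the ethyl member, 24.0 kcal/mol. The blind forecast of 2.5 kcal/mol for the gap by which the ethyl member would lie below the other, both barriers taken in electronic energy above the separated molecules at ωB97M-V/def2-TZVP//B3LYP-D3(BJ)/def2-SVP in the gas phase, came out 5.1 kcal/mol too large. Read from one member to the other, the barrier in electronic energy above the separated molecules at ωB97M-V/def2-TZVP//B3LYP-D3(BJ)/def2-SVP in the gas phase of the ethyl member lies 2.6 kcal/mol above that of the trifluoromethyl member. Beside these two barriers stands a second pair. The barrier in electronic energy above the separated molecules at B3LYP-D3(BJ)/def2-SVP in the gas phase for the ethyl member, 15.5 kcal/mol, is higher than that for the trifluoromethyl member, 13.8 kcal/mol.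

Now we go to the transition state of each member. By bond order is meant the Wiberg bond order in the IAO basis, by charge the IAO charge, at B3LYP-D3(BJ)/def2-SVP. We take the two forming bonds, C5-C9 on the carbon with the group and O3-C6 on the carbon with the hydrogen. How far have they come? The mean share of their change in bond order that the two forming bonds have made at the transition state of the trifluoromethyl member, 23%, and that at the transition state of the ethyl member, 24%, are about the same. The transition state is early in both members. And how evenly do they change? The synchronicity at the transition state of the ethyl member, 0.73, is smaller than that at the transition state of the trifluoromethyl member, 1.00. C5-C9 and O3-C6 are about equally far along at the transition state of the trifluoromethyl member.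

Where does the step end? The reaction energy in electronic energy between the separate, relaxed molecules of the two sides at ωB97M-V/def2-TZVP//B3LYP-D3(BJ)/def2-SVP in the gas phase for the trifluoromethyl member, -61.8 kcal/mol, is lower than that for the ethyl member, -56.9 kcal/mol.

Now the charges on the reacting atoms. The group stands on C9, and we take that atom next. The charge on C9 at the transition state of the ethyl member, -0.08 e, is more positive than that at the transition state of the trifluoromethyl member, -0.19 e. Its new partner is C5. The charge on C5 at the transition state of the ethyl member, 0.42 e, is more negative than that at the transition state of the trifluoromethyl member, 0.46 e. The oxygen O3 shows a charge of -0.43 e on O3 at the transition state of the ethyl member and a charge of -0.41 e on O3 at the transition state of the trifluoromethyl member. That leaves C6, the carbon with the hydrogen. The charge on C6 at the transition state of the ethyl member, -0.07 e, is more negative than that at the transition state of the trifluoromethyl member, -0.01 e.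

Does the charge on C6 go along with the barrier in this pair?

In this pair the lower barrier in electronic energy above the separated molecules at ωB97M-V/def2-TZVP//B3LYP-D3(BJ)/def2-SVP in the gas phase goes with the less negative charge on C6 at the transition state.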